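`O=[N+]([O-])[C:7]1=[CH:4][C@H:5]2O[C@@H:2]1[CH:6]=[CH:8]2>>O=[N+]([O-])[C:7]#[CH:4].o1[cH:5][cH:8][cH:6][cH:2]1`

`Fc1cc(F)cc([C:7]2=[CH:4][C@@H:5]3O[C@H:2]2[CH:6]=[CH:8]3)c1>>Fc1cc(F)cc([C:7]#[CH:4])c1.o1[cH:5][cH:8][cH:6][cH:2]1`

Each of the two reactions drawn here, read from left to right, is a retro-Diels-Alder loss of an alkyne from a 7-oxanorbornadiene to a furan.

The core stays the same in both reactions: a six-membered carbon ring with two double bonds and one oxygen atom bridging across it. One double bond joins C7 and C4, and the other joins C6 and C8. The bridging oxygen links the bridgehead carbons C2 and C5. C2 is also bonded to C7 and C6, and C5 to C4 and C8.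

The same two bonds break in the nitro member and the 3,5-difluorophenyl member: C5-C4 and C2-C7. As drawn, no bond forms between atoms that were unconnected. C7-C4 is a double bond in the reactant and a triple bond in the alkyne. C8-C6 drops to a single bond, while C5-C8 and C6-C2 each rise to a double bond. The bridging oxygen keeps both of its bonds and becomes the ring oxygen of the furan.

The one change is the group on C7. The nitro member has a nitro group there, bonded through its nitrogen. The 3,5-difluorophenyl member has a 3,5-difluorophenyl ring there, bonded through a ring carbon, with its two fluorine atoms further off on that ring. The group therefore sits directly on a reacting atom, whose bond to C2 breaks. C4 carries a hydrogen in both members.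

The group stays on C7, so each member gives its own alkyne, one bearing the nitro group and the other the 3,5-difluorophenyl ring. Both give the same unsubstituted furan.

Electronic energy and the gas phase apply to every barrier here; which barrier is the lower is said only for gaps over 1.0 kcal/mol; the geometries come from B3LYP-D3(BJ)/def2-SVP for both levels; both members' barriers are counted from the reactant at its lowest located minimum.

At B3LYP-D3(BJ)/def2-SVP, the nitro member has a barrier of 40.6 kcal/mol and the 3,5-difluorophenyl member one of 35.0 kcal/mol: the 3,5-difluorophenyl member has the lower barrier, by 5.6 kcal/mol.

At B3LYP-D3(BJ)/def2-TZVP the barrier is 38.8 kcal/mol for the nitro member and 33.3 kcal/mol for the 3,5-difluorophenyl member: the 3,5-difluorophenyl member has the lower barrier, by 5.5 kcal/mol.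

With the change of level the nitro member's barrier moves by -1.8 kcal/mol and the 3,5-difluorophenyl member's by -1.7 kcal/mol; the 3,5-difluorophenyl member's barrier less the nitro member's makes a gap of -5.6 kcal/mol before the change and of -5.5 kcal/mol after, a move of 0.1 kcal/mol.

Among 202 counted pairs that 157 reactions of the class form, 1.6 kcal/mol is the median size of a barrier's move and 0.2 kcal/mol that of a gap's; eight of ten gaps move by 0.4 kcal/mol or less; among the 95 pairs with a called gap at B3LYP-D3(BJ)/def2-SVP the order is the same at B3LYP-D3(BJ)/def2-TZVP for 87, the other way round for none and too close to call for 8; the count takes in this pair too.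

As for a further pair of this class, what the gap is at B3LYP-D3(BJ)/def2-SVP serves as the estimate at B3LYP-D3(BJ)/def2-TZVP, and eight of ten stay within 0.4 kcal/mol of that; the barriers themselves move at least twice as far: 1.6 kcal/mol in the median against 0.2 kcal/mol; how true either level is lies outside these numbers.

Worked on this pair: a move of 0.1 kcal/mol, within the allowance of 0.4 kcal/mol; the order of the two holds, with the 3,5-difluorophenyl member the lower at B3LYP-D3(BJ)/def2-SVP as at B3LYP-D3(BJ)/def2-TZVP.

How often such an estimate holds was counted on some computed cases of the class; for further cases it may hold less often.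

The barriers are better taken from ωB97M-V/def2-TZVP, which on the same geometries gives 46.9 kcal/mol for the nitro member and 41.5 kcal/mol for the 3,5-difluorophenyl member.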